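`COC(=O)[c:8]1c(=O)o[cH:2][cH:5][cH:4]1.CNC(=O)[CH:6]=[CH2:7]`

A methyl ester group sits on C8 of the six-membered ring in `COC(=O)[c:8]1c(=O)o[cH:2][cH:5][cH:4]1`, right beside the ring carbonyl, and a methylamide group sits on C6 of the alkene `CNC(=O)[CH:6]=[CH2:7]`. The ring oxygen sits on C2, at the other reacting end of the ring, and C7 is the plain methylene end of the alkene. The whole step as drawn is `COC(=O)[c:8]1c(=O)o[cH:2][cH:5][cH:4]1.CNC(=O)[CH:6]=[CH2:7]>>CNC(=O)[C@H:6]1[C@:8]2(C(=O)OC)C(=O)O[C@@H:2]([CH:5]=[CH:4]2)[CH2:7]1`.

As drawn, from left to right, this step is a Diels-Alder reaction of a 2-pyrone with an alkene.

The ring partner is an unsaturated lactone, drawn with double bonds at C8-C4 and C5-C2. The alkene partner is a secondary amide with its double bond at C6-C7. The product side holds one molecule, `CNC(=O)[C@@H:6]1[CH2:7][C@@H:2]2[CH:5]=[CH:4][C@@:8]1(C(=O)OC)C(=O)O2`. Two bonds form: C8-C6 joins the ester-bearing carbon to the amide-bearing carbon, and C2-C7 joins the carbon beside the ring oxygen to the methylene end. C6-C7 drops to a single bond. In the old ring, C8-C4 and C5-C2 each drop to a single bond, and C4-C5 rises to a double bond. The product has a new six-membered carbocycle made of C8, C6, C7, C2, C5 and C4. C8 and C2 are its bridgeheads, linked by three two-atom bridges: C4-C5, C6-C7, and the carbonyl carbon with the ring oxygen. C8 is a quaternary carbon in the product, and C8, C6 and C2 are drawn as stereocentres with a defined configuration.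

Energies, geometries and harmonic frequencies alike come from B3LYP-D3(BJ)/def2-SVP, gas phase; for both reaction energies the reactant side's energy is taken off the product side's: a difference between the separate, relaxed molecules of the two sides; throughout this class two molecules become one. The electronic reaction energy of this step, -30.0 kcal/mol, becomes -25.3 kcal/mol with zero-point energy: the correction amounts to +4.7 kcal/mol. Every vibration keeps some energy even at absolute zero, its zero-point energy; one molecule made from two has more vibrations than the two had together. Leaving the class aside and counting all 22,029 computed steps in which two molecules become one, none larger than 28 non-hydrogen atoms, the correction has a median of +4.5 kcal/mol, and four in five lie between +3.4 kcal/mol and +5.6 kcal/mol; where no class is known, add 4.5 kcal/mol to the electronic reaction energy and keep a margin of 1.1 kcal/mol. That count is mostly of cycloadditions, though, and a whole class of any kind can lie outside its margin. In this class by itself 317 steps are counted: a median correction of +4.5 kcal/mol, with four in five from +4.1 kcal/mol to +4.9 kcal/mol; the step told here stands inside that range. On a further step of the class the estimate of the reaction energy with zero-point energy is its electronic reaction energy plus 4.5 kcal/mol, give or take 0.4 kcal/mol, that range's farthest reach from its median; it is the correction's spread that the margin measures: how accurate the reaction energy is at this level is another matter. This step by the coarser rule: -25.5 kcal/mol, against -25.3 kcal/mol from the calculation, a gap of 0.2 kcal/mol, inside that rule's margin of 1.1 kcal/mol. With the class's median instead, -30.0 kcal/mol plus 4.5 kcal/mol makes -25.5 kcal/mol, 0.2 kcal/mol away from the computed -25.3 kcal/mol, inside the class's margin of 0.4 kcal/mol; here the two rules come equally near.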